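We begin with what the forecaster could see. It had the structures, the bonds that change, the level, the medium and the question, and it could see no number of the calculation. On the board we write the step as drawn: `O[C-:6]=[NH2+:8].C[CH:4](C)[N:3]=[C:2]=O>>C[CH:4](C)[C:2](=O)/[N:3]=[C:6](\O)[NH2:8]`. Partner A is `[NH2+:8]=[C-:6]O`, which bears C6 and N8, and partner B is `C[CH:4](C)[N:3]=[C:2]=O`, which bears C2, N3 and C4.

Let us read the drawing slowly. C6 carries a hydroxy group, a formal negative charge and a double bond to N8, and N8 carries the formal positive charge. C2 is double-bonded to N3 and to an oxygen, and N3 also bears C4, the central carbon of an isopropyl group. Reading across to the product, C6-N3 forms, C4-C2 forms and C4-N3 breaks. So the isopropyl group ends on C2, and C6 ends on N3.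

The forecaster judged the step to be an addition of C6 to N3 joined to a shift of C4 from N3 to C2. The forecaster pictured a bridged passage with C4 partially bonded to both N3 and C2. The forecaster reasoned that coordinating three bond changes should cost energy in spite of a potent nucleophile. It reasoned that a carbon with no special stabilization should add to that cost. The forecaster expected C4 to stand roughly symmetrically over C2-N3, with C4-N3 stretched and C4-C2 still long. The forecaster concluded that the transition state would be central because the bridge should be near-symmetric and the bond changes partial.

Now we turn to the calculation. Along the path the bonds change in one stage. The saddle point has a single imaginary frequency of 622i cm-1, and of the stretching of the three forming and breaking bonds in the imaginary mode, C6-N3 makes up 55%.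

Take the bond that breaks. The calculation starts C4 on N3 with a C4-N3 distance of 1.47 Å at the reactant end of the path and places it at a C4-N3 distance of 2.09 Å at the transition state. The forecast of 1.95 Å for C4-N3 came out 0.14 Å too short, which counts as a hit.

Next comes the other side of the bridge. The product holds C4 on C2 with a C4-C2 distance of 1.53 Å at the product end of the path, and the optimised saddle point has a C4-C2 distance of 1.93 Å at the transition state. On this forming bond, the forecast of 2.05 Å for C4-C2 came out 0.12 Å too long, which counts as a hit.

The bond to partner A's carbon shows a C6-N3 distance of 1.27 Å at the product end of the path and a C6-N3 distance of 2.03 Å at the transition state.

For the bonding itself we fix a convention: by bond order is meant the Wiberg bond order in the IAO basis, by charge the IAO charge, at B3LYP-D3(BJ)/def2-SVP. At the saddle point we write down a bond order of 0.38 for C6-N3 at the transition state, a bond order of 0.37 for C4-C2 and a bond order of 0.31 for C4-N3. The two bonds that stay in place carry a bond order of 1.45 for C6-N8 and a bond order of 1.76 for C2-N3. Now the progress of each changing bond: C6-N3 has made 23% of its change in bond order, and C4-C2 has made 38% of its change in bond order. Then C4-N3 has made 67% of its change in bond order, and the three forming and breaking bonds have made 43% of their change in bond order on average. At the transition state, C4-N3 is further along than C4-C2, and along the path C4-N3 changes before C6-N3. The same structure has a synchronicity of 0.71 at the transition state. Concerning the place of the saddle point on the path, the blind forecast that the transition state would be central holds: the saddle point is central.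

What about electrons passing between the molecules? Partner A has given up 0.21 e of charge at the transition state, and partner B has taken up 0.21 e of charge at the transition state.

Energies come last, and they need their convention: unless something else is named, an energy here is an electronic energy at ωB97M-V/def2-TZVP on geometries from B3LYP-D3(BJ)/def2-SVP in the gas phase, and a barrier is counted from the complex of the two partners. The two ends of the path differ by a reaction energy in electronic energy between the minima at the two ends of the path at ωB97M-V/def2-TZVP//B3LYP-D3(BJ)/def2-SVP in the gas phase that comes to -40.5 kcal/mol. How high is the pass between them? We can split the climb by partner, and the 6.3 kcal/mol of electronic energy to distort partner A, the 57.1 kcal/mol of electronic energy to distort partner B and the electronic interaction energy of -4.9 kcal/mol between them add up to the barrier of 58.5 kcal/mol in electronic energy above the separated molecules at B3LYP-D3(BJ)/def2-SVP in the gas phase. Counted from the complex, the calculation gives a barrier of 62.7 kcal/mol in electronic energy above the complex of the two partners at ωB97M-V/def2-TZVP//B3LYP-D3(BJ)/def2-SVP in the gas phase. As for the climb itself, the blind forecast of 38.0 kcal/mol for the barrier in electronic energy above the complex of the two partners at ωB97M-V/def2-TZVP//B3LYP-D3(BJ)/def2-SVP in the gas phase came out 24.7 kcal/mol too low.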